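In `COC(=O)[CH:1]=[N+:6]=[N-:2].Clc1cccc(C[C:3]#[CH:5])c1>>COC(=O)[C@H:1]1[N:6]=[N:2][C:3](Cc2cccc(Cl)c2)=[CH:5]1`, two bonds have to be made, C1-C5 and N2-C3, and none of the drawn bonds breaks outright. The step drawn here, read from left to right, is a 1,3-dipolar cycloaddition of a diazo compound to an alkyne. C1 carries the ester group and one hydrogen and is bonded to N6, the central nitrogen of the diazo unit, with N2 at its end. C3 is the inner carbon of the alkyne and bears the methylene link to the chlorinated benzene ring, while C5 is the terminal carbon and bears a hydrogen. In the drawn product, C1-N6 drops to a single bond and C5-C3 drops to a double bond. C1, N6, N2, C3 and C5 make up a five-membered ring as drawn. The saddle point and the minima on both sides were optimised at B3LYP-D3(BJ)/def2-SVP, and every other level is a single point on those structures. At the saddle point the reacting atoms form a ring of five atoms. What does each single point do to the barrier? How high is the barrier at each level, and what reaction energy does each level give? Energies are given in electronic energy at B3LYP-D3(BJ)/def2-SVP in the gas phase and a barrier is counted from the separated molecules, unless something else is named.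

The shifts come first, beginning with the level whose name stands nearest to that of the geometry's own level. In the calculation, from B3LYP-D3(BJ)/def2-SVP to B3LYP/6-31G(d)//B3LYP-D3(BJ)/def2-SVP the barrier, counted from the separated molecules, rises by 8.4 kcal/mol; both barriers are in electronic energy in the gas phase. The next level keeps the basis set and carries another name, and here from B3LYP-D3(BJ)/def2-SVP to PBE0-D3(BJ)/def2-SVP//B3LYP-D3(BJ)/def2-SVP the barrier, counted from the separated molecules, moves by 0.3 kcal/mol: the two values count as about the same; both barriers are in electronic energy in the gas phase. A third name on that basis set comes next, and from B3LYP-D3(BJ)/def2-SVP to ωB97X-D/def2-SVP//B3LYP-D3(BJ)/def2-SVP the barrier, counted from the separated molecules, rises by 4.1 kcal/mol; both barriers are in electronic energy in the gas phase. The same name on the other basis set is the next case, where from B3LYP-D3(BJ)/def2-SVP to ωB97X-D/6-311+G(d,p)//B3LYP-D3(BJ)/def2-SVP the barrier, counted from the separated molecules, rises by 6.5 kcal/mol; both barriers are in electronic energy in the gas phase. The remaining level stays on that other basis set under a further name, and from B3LYP-D3(BJ)/def2-SVP to M06-2X/6-311+G(d,p)//B3LYP-D3(BJ)/def2-SVP the barrier, counted from the separated molecules, rises by 5.9 kcal/mol; both barriers are in electronic energy in the gas phase.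

Now the barriers themselves, in the same order of levels. The geometry's own level gives the step a barrier that comes to 11.7 kcal/mol above the separated molecules, in electronic energy at B3LYP-D3(BJ)/def2-SVP in the gas phase. The first single point has a barrier that comes to 20.1 kcal/mol above the separated molecules, in electronic energy at B3LYP/6-31G(d)//B3LYP-D3(BJ)/def2-SVP in the gas phase. Next stands a barrier that comes to 11.4 kcal/mol above the separated molecules, in electronic energy at PBE0-D3(BJ)/def2-SVP//B3LYP-D3(BJ)/def2-SVP in the gas phase. The third entry is a barrier that comes to 15.8 kcal/mol above the separated molecules, in electronic energy at ωB97X-D/def2-SVP//B3LYP-D3(BJ)/def2-SVP in the gas phase. The fourth is a barrier that comes to 18.2 kcal/mol above the separated molecules, in electronic energy at ωB97X-D/6-311+G(d,p)//B3LYP-D3(BJ)/def2-SVP in the gas phase. The series closes with a barrier that comes to 17.6 kcal/mol above the separated molecules, in electronic energy at M06-2X/6-311+G(d,p)//B3LYP-D3(BJ)/def2-SVP in the gas phase.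

Now the reaction energies, again in that order. The geometry's own level gives the step a -49.4 kcal/mol reaction energy between the separate, relaxed molecules of the two sides, in electronic energy at B3LYP-D3(BJ)/def2-SVP in the gas phase. The first single point has a -43.6 kcal/mol reaction energy between the separate, relaxed molecules of the two sides, in electronic energy at B3LYP/6-31G(d)//B3LYP-D3(BJ)/def2-SVP in the gas phase. Next stands a -57.3 kcal/mol reaction energy between the separate, relaxed molecules of the two sides, in electronic energy at PBE0-D3(BJ)/def2-SVP//B3LYP-D3(BJ)/def2-SVP in the gas phase. The third entry is a -54.6 kcal/mol reaction energy between the separate, relaxed molecules of the two sides, in electronic energy at ωB97X-D/def2-SVP//B3LYP-D3(BJ)/def2-SVP in the gas phase. The fourth is a -50.3 kcal/mol reaction energy between the separate, relaxed molecules of the two sides, in electronic energy at ωB97X-D/6-311+G(d,p)//B3LYP-D3(BJ)/def2-SVP in the gas phase. The series closes with a -46.9 kcal/mol reaction energy between the separate, relaxed molecules of the two sides, in electronic energy at M06-2X/6-311+G(d,p)//B3LYP-D3(BJ)/def2-SVP in the gas phase.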